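Exam question: what barrier do three levels of theory give for the step below, and by how much does each differ from the level of the geometries?

The step is `CC[N-:5]/[N+:4](C)=[N:7]/C.C[CH:2]=[CH2:9]>>CC[N:5]1[N:4](C)[N:7](C)[C@H:2](C)[CH2:9]1`. On the left, N5 carries an ethyl group and the formal negative charge, N4 in the middle carries a methyl group and the formal positive charge, and N7 carries a methyl group and is drawn double-bonded to N4. In the alkene, C2 bears a methyl group and C9 is the methylene end. The step drawn here, read from left to right, is a 1,3-dipolar cycloaddition of an azimine to an alkene. Two bonds form, N7-C2 and N5-C9, each joining an end nitrogen of the chain to an alkene carbon. N7-N4 drops to a single bond, and C2-C9 drops to a single bond. The drawn product is a ring of five atoms, N5, N4, N7, C2 and C9, with both formal charges gone.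

At the saddle point the reacting atoms form a ring of five atoms, and its shape is endo, with the methyl group as the reference. The saddle point and the minima on both sides were optimised at B3LYP-D3(BJ)/def2-SVP in the gas phase; each other level is a single point on those geometries. What does going to each other level do to the barrier, and how high is the barrier at each?

The level is B3LYP-D3(BJ)/def2-SVP in the gas phase, the energies are given in electronic energy and a barrier is counted from the separated molecules, unless something else is named. With B3LYP-D3(BJ)/def2-SVP as the reference, B3LYP/6-31G(d)//B3LYP-D3(BJ)/def2-SVP gives a barrier, counted from the separated molecules, that is 8.6 kcal/mol higher, in electronic energy in the gas phase. For the remaining level, with B3LYP-D3(BJ)/def2-SVP as the reference, ωB97X-D/def2-SVP//B3LYP-D3(BJ)/def2-SVP gives a barrier, counted from the separated molecules, that is 2.8 kcal/mol higher, in electronic energy in the gas phase.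

That leaves the barriers themselves. On the geometries optimised at B3LYP-D3(BJ)/def2-SVP, the saddle point's and those of the minima on both sides, the barrier in electronic energy above the separated molecules in the gas phase comes to 22.1 kcal/mol at B3LYP-D3(BJ)/def2-SVP, 30.7 kcal/mol at B3LYP/6-31G(d) and 24.9 kcal/mol at ωB97X-D/def2-SVP.

The last question concerns the energy between the two sides of the step, the two reactants on the left and the ring on the right. The level of the geometries has a reaction energy of -33.6 kcal/mol at B3LYP-D3(BJ)/def2-SVP in the gas phase, in electronic energy, between the separate, relaxed molecules of the two sides. The first single point brings a reaction energy of -24.9 kcal/mol at B3LYP/6-31G(d)//B3LYP-D3(BJ)/def2-SVP in the gas phase, in electronic energy, between the separate, relaxed molecules of the two sides. The second single point gives a reaction energy of -41.9 kcal/mol at ωB97X-D/def2-SVP//B3LYP-D3(BJ)/def2-SVP in the gas phase, in electronic energy, between the separate, relaxed molecules of the two sides. Outside that comparison, ωB97M-V/def2-TZVP, which benchmarks usually find more accurate, gives this step a barrier of 27.4 kcal/mol and a reaction energy of -36.5 kcal/mol on the same geometries.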